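The forecaster thought of charge on first seeing `c1c(-c2ccccc2)ccc(c1)C[N:5]1[C@H](C(NO)=O)CSC1.C[CH2:8][Br:6]>>C[CH2:8][N@@+:5]1(Cc2ccc(-c3ccccc3)cc2)CSC[C@H]1C(=O)NO.[Br-:6]`: two neutral partners would have to give an ammonium cation and a bromide anion, with nothing around them to carry that charge. What happens here is a substitution of halide by a tertiary amine.

The substrate has a five-membered ring holding one sulfur and one nitrogen. The ring nitrogen is N5, and it bears a biphenylmethyl group. In the bromoethane, C8 is the carbon that bears Br6. N5-C8 forms and C8-Br6 breaks.

The forecaster reasoned that three substituents around N5 would make it a poor nucleophile. It thought the sulfur and the nearby carbonyl group would also weaken its basicity. The methyl group on C8 was thought to add further cost. All of these should raise the barrier. The forecaster argued that the biaryl group could help stabilise the charge on nitrogen. The forecaster expected more help from the hydroxamic acid, whose hydrogens on nitrogen and oxygen could reach toward the departing bromide. It reasoned that the need for a collinear attack would limit that help. At the transition state, the forecaster expected C8-Br6 to be stretched beyond its normal length, with the bromide largely expelled. It expected N5-C8 to be clearly longer than a finished ammonium bond, and the groups on N5 should keep it slightly longer than for a smaller amine.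

The neural network potential OrbMol v2 produced both energies and geometries. Barriers start from the complex of both partners, as gas-phase electronic energy, if nothing else is said. For this step the calculation finds a barrier that comes to 40.2 kcal/mol. The blind forecast of 26.0 kcal/mol for the barrier turned out 14.2 kcal/mol too low. A single starting conformer underlies the barrier.

Now the geometry, bond by bond. GFN2-xTB yielded charges and Wiberg bond orders. In the product the computation gives N5-C8 measuring 1.52 Å at the end of the path. The new link shows up as N5-C8 with a bond order of 0.36 at the saddle point, and the computed structure has an N5-C8 distance of 1.95 Å in the transition structure. The forecast of 2.08 Å for N5-C8 proved 0.13 Å too long.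

The attacking nitrogen, the carbon and the bromine make an angle N5-C8-Br6 of 163° in the transition structure.

On the bromine side, the reactant has a C8-Br6 length of 1.95 Å at the path's start. The saddle point shows C8-Br6 with a bond order of 0.52 at the transition state, with a C8-Br6 separation of 2.56 Å at the saddle point. The guess of 2.55 Å for C8-Br6 came out 0.01 Å too short. The potential was fitted to ωB97M-V/def2-TZVPD.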